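`C[C:1]#[N+:4][S-:7].COC(=O)O[CH:3]=[C:2](C)C>>COC(=O)O[C@@H:3]1[C:1](C)=[N:4][S:7][C:2]1(C)C`

`C[C:1]#[N+:4][S-:7].C[C:2](C)=[CH:3]CC#N>>C[C:1]1=[N:4][S:7][C:2](C)(C)[C@@H:3]1CC#N`

The two reactions drawn here belong to one class: read from left to right, each is a 1,3-dipolar cycloaddition of a nitrile sulfide to an alkene.

One swap separates the two drawings: on C3 of the alkene, the methoxycarbonyloxy member carries a methoxycarbonyloxy group, attached through an oxygen, and the cyanomethyl member carries a cyanomethyl group, attached through its methylene carbon. Everything else is shared. Both reactions use the same nitrile sulfide: C1 carries a methyl group and is triple-bonded to N4, which has the formal plus charge, and N4 is attached to S7, which has the formal minus charge. In both alkenes, C3 is double-bonded to C2; C3 also has one hydrogen, and C2 has two methyl groups. Note for later: two bonds form as drawn, C1-C3 and S7-C2, and no bond breaks. C1-N4 drops to a double bond, and C3-C2 drops to a single bond. The changed group sits directly on C3, one end of the new C1-C3 bond. Each product is a five-membered ring running through C1, N4, S7, C2 and C3. The ring keeps its methyl group on C1 and its two methyl groups on C2, and C3 holds the member's own group and one hydrogen.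

Which barrier is the lower is said only for gaps over 1.0 kcal/mol; the kind of energy and the level stay the same throughout: electronic energy, at B3LYP-D3(BJ)/def2-SVP; each structure is the one optimised in the gas phase, with the solvent model added by a single-point calculation; for either member a barrier is the height above the separated molecules.

In the gas phase, the methoxycarbonyloxy member has a barrier of 8.1 kcal/mol and the cyanomethyl member one of 5.7 kcal/mol, a gap of 2.4 kcal/mol with the cyanomethyl member as the lower.

The methoxycarbonyloxy member comes to a barrier of 10.2 kcal/mol in a conductor-like polarizable continuum model of toluene, the cyanomethyl member to one of 8.4 kcal/mol: the two lie 1.8 kcal/mol apart, and the cyanomethyl member has the lower barrier.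

From the gas phase to the conductor-like model of toluene the methoxycarbonyloxy member's barrier moves by +2.1 kcal/mol and the cyanomethyl member's by +2.7 kcal/mol; with its sign, as the cyanomethyl member's barrier less the methoxycarbonyloxy member's, the gap reads -2.4 kcal/mol and then -1.8 kcal/mol: a move of 0.6 kcal/mol.

Among 522 counted pairs that 364 reactions of the class form, the sizes of the moves have these medians: 1.5 kcal/mol for a barrier, 0.3 kcal/mol for a gap; for eight of ten gaps the move is 0.6 kcal/mol or less; of the 284 pairs whose gap is called in the gas phase, the order in the conductor-like model of toluene is the same in 258, the reverse in none and too close to call in 26; this pair is among those counted.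

If a further pair of this class is in question, the gap in the gas phase stands for the gap in the conductor-like model of toluene, give or take 0.6 kcal/mol in eight cases of ten; a barrier by itself moves by 1.5 kcal/mol in the median, at least twice as far as a gap (0.3 kcal/mol); these numbers are on the change of medium alone, not on how true the continuum model is.

With 0.6 kcal/mol, the move of this pair's gap lies within the allowance of 0.6 kcal/mol; and the order stands: the lower barrier is the cyanomethyl member's in the gas phase and in the conductor-like model of toluene.

How often such an estimate holds was counted on some computed cases of the class; for further cases it may hold less often.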